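`O=[C:4]=[CH2:2].C1C[CH:3]=[CH:1]O1>>O=[C:4]1[CH2:2][C@H:1]2OCC[C@@H:3]12`

`O=[C:4]=[CH:2]C(F)(F)F.C1C[CH:3]=[CH:1]O1>>O=[C:4]1[C@H:2](C(F)(F)F)[C@H:1]2OCC[C@@H:3]12`

One class holds both reactions shown: taken from left to right as drawn, either one is a [2+2] cycloaddition of a ketene with an alkene to a cyclobutanone.

The two reactions differ at one place: a hydrogen on C2 in the hydrogen member is a trifluoromethyl group in the trifluoromethyl member. On the left-hand side of each reaction stand two molecules, a ketene and an alkene. The ketene has C4 double-bonded to oxygen and to C2; C2 carries two hydrogens in the hydrogen member, and one hydrogen and the trifluoromethyl group in the trifluoromethyl member. The alkene in both members is a five-membered ring of one oxygen and four carbons, in which C1, bonded to the ring oxygen, is double-bonded to C3. On the right-hand side of each reaction stands one molecule, a bicyclic ketone in which a four-membered ring of C4, C2, C1 and C3 shares C1 and C3 with the five-membered ring. In both members two bonds form, C2-C1 and C4-C3; C2-C4 drops to a single bond, and C3-C1 drops to a single bond. The trifluoromethyl group sits directly on C2, an atom whose bonds change: on the left-hand side at the ketene's end, on the right-hand side on the ring carbon between C4 and C1.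

Reactants and products keep the structures optimised at B3LYP-D3(BJ)/def2-SVP, where their harmonic frequencies are computed as well; the four reaction energies are computed at B3LYP-D3(BJ)/def2-SVP for the gas phase; for both members the reaction energy is taken between the separate, relaxed molecules of the two sides, right-hand side less left-hand side; reaction energies are ranked with their signs, the more negative being the lower, and not ranked at 1.0 kcal/mol or less apart; in the free energies the temperature is 298.15 K and each molecule is an ideal gas at 1 atm; where two molecules become one, the free motion of two is traded for vibration in one, and the entropy so lost puts the reaction energy in free energy above the electronic one. In electronic energy, -26.0 kcal/mol is computed as the reaction energy of the hydrogen member, -28.9 kcal/mol as that of the trifluoromethyl member, so that the trifluoromethyl member lies 2.9 kcal/mol lower. The reaction energies in free energy are -9.2 kcal/mol (the hydrogen member) and -11.6 kcal/mol (the trifluoromethyl member), so that the trifluoromethyl member lies 2.4 kcal/mol lower. The difference, the trifluoromethyl member's reaction energy less the hydrogen member's, is itself a reaction energy: that of a formal exchange, the trifluoromethyl member's reaction run forwards and the hydrogen member's run backwards. The step from electronic energy to free energy changes the reaction energy of the hydrogen member by +16.8 kcal/mol and that of the trifluoromethyl member by +17.3 kcal/mol; the difference was -2.9 kcal/mol and becomes -2.4 kcal/mol: a change of 0.5 kcal/mol. From 58 reactions of this class 45 pairs were formed and counted: one reaction energy shifts by 17.1 kcal/mol and a pair's difference by 0.4 kcal/mol (median sizes); in eight pairs out of ten the difference changes by 0.6 kcal/mol at most; ranking is possible in electronic energy for 39 pairs: in free energy the ranking comes out the same in 38, opposite in none, too close to call in 1; this pair was itself counted. For one more pair from the class, the difference in electronic energy is kept as the estimate in free energy, with 0.6 kcal/mol either way covering eight cases out of ten; the lower member stays the lower in 38 of 39 pairs that can be ranked; for a single reaction energy the median shift is 17.1 kcal/mol, two times the difference's 0.4 kcal/mol or more; the accuracy of the harmonic treatment is not what these counts test. The rule, applied to this pair, misses by 0.5 kcal/mol, within the 0.6 kcal/mol allowed; the trifluoromethyl member stays the lower member, in electronic energy and in free energy.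

How often such an estimate holds was counted on some computed cases of the class; for further cases it may hold less often.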